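`C[CH:4]=[O:1].C/[CH:6]=[CH:7]/N`

Two bonds have to be made, C4-C7 and O1-C6, while C7-C6 and C4-O1 each drop to a single bond: `C[CH:4]=[O:1].C/[CH:6]=[CH:7]/N>>C[C@H:4]1[O:1][C@@H:6](C)[C@@H:7]1N`. In this step, as in every member of its class, a carbon-carbon bond forms, a carbon-oxygen bond forms, a carbon-carbon double bond becomes a single bond and a carbon-oxygen double bond becomes a single bond; the members are steps that start from two molecules, all from a public data set and recomputed here. For the class it counts which bonds change and which of them share an atom, nothing else in the molecules; no member has more than 10 non-hydrogen atoms.

One molecule, `C[CH:4]=[O:1]`, is acetaldehyde: its carbonyl carbon C4 carries a methyl group and a hydrogen, and O1 is the carbonyl oxygen. The other, `C/[CH:6]=[CH:7]/N`, is an enamine whose carbon-carbon double bond joins C6 and C7. C6 carries a methyl group and a hydrogen, C7 carries an amino group and a hydrogen, and the methyl and amino groups stand trans across the double bond. The new bonds pair the atoms of the two molecules in one definite way: the carbonyl carbon C4 bonds to the amino-bearing C7, and the carbonyl oxygen O1 bonds to the methyl-bearing C6. At the saddle point the reacting atoms C4, O1, C6 and C7 form a ring of four atoms. The product, `C[C@H:4]1[O:1][C@@H:6](C)[C@@H:7]1N`, is an oxetane, a saturated four-membered ring in which O1 links C4 and C6 and C7 links the same two carbons from the opposite side of the ring. C4, C6 and C7 now each bear one hydrogen and are stereocentres as drawn, with a methyl group on C4 and on C6 and the amino group on C7.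

Both barriers count from the separated molecules, at B3LYP-D3(BJ)/def2-SVP, with geometries and harmonic frequencies of that level, as ideal gases at 298.15 K and 1 atm each; in this class two molecules meet at the saddle point. To reach a free energy of activation the electronic barrier is corrected for zero-point energy, for thermal enthalpy and, through minus the temperature times its change, for entropy. In free energy the barrier of this step reads 70.2 kcal/mol, in electronic energy 57.2 kcal/mol: they differ by the correction, +13.0 kcal/mol. At the saddle point the two partners travel and tumble as one body; the free motion that is lost shows in the entropy term, +12.9 kcal/mol by itself. Counted over 181 of the class's steps, the correction has a median of +13.7 kcal/mol; the middle four fifths reach from +12.1 kcal/mol to +15.3 kcal/mol; the step told here lies inside that range. An estimate for a further step of the class: its electronic barrier and 13.7 kcal/mol on top, give or take 1.6 kcal/mol; at least four counted steps in five bear that out. This step's own sum, 70.9 kcal/mol, misses the computed 70.2 kcal/mol by 0.7 kcal/mol: inside the margin.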